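`C[C:8](C)=[N+:2]=[N-:6].CS(=O)(=O)[C:7](C)=[CH2:3]`

Two bonds have to be made: C8-C7 forms and N6-C3 forms. Nothing is broken outright, as the drawn structures show. The partners are `C[C:8](C)=[N+:2]=[N-:6]` and `CS(=O)(=O)[C:7](C)=[CH2:3]`, and what they give is `CS(=O)(=O)[C@:7]1(C)[C:8](C)(C)[N:2]=[N:6][CH2:3]1`.

What do the drawings say about the atoms involved? In the diazo compound, C8 carries two methyl groups and is doubly bonded to N2, which bears the formal positive charge; N6, at the end of the chain, bears the formal negative charge. In the alkene, C7 carries a methyl group and the methylsulfonyl group, and C3 is a plain methylene end. The chain C8, N2, N6 meets the pair C3 and C7, so the reacting atoms form a ring of five atoms. In the product that ring is drawn with C8-N2 as a single bond, with C7-C3 as a single bond, and with a double bond between the two nitrogen atoms.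

What remains open after reading the drawings? Where do the atoms of the two new bonds stand at the reactant end of the path, and what is the energy there? Where on the path does the transition state lie, and how high is it? Does the path pass through one stage or through several? And where do the two new bonds stand on the product side of the top?

Two conventions are needed to read the answers. For the energies, barriers are counted from the complex of the two partners; unless something else is named they are given in electronic energy, in the gas phase, at B3LYP-D3(BJ)/def2-SVP. For the bonds, the bond orders are of Wiberg's kind, in the IAO basis.

The place to look at the reactant end is the pair of gaps, from C8 to C7 and from N6 to C3. In the calculation, 3% into the stretch of the path in which the bonds change, the electronic energy at B3LYP-D3(BJ)/def2-SVP in the gas phase stands at 4.9 kcal/mol above the complex of the two partners; C8-C7 is 2.84 Å long (bond order 0.06), N6-C3 is 2.53 Å long (0.09).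

The next thing to look for is the top of the path. On its position, the transition state lies at 46% of the stretch of the path in which the bonds change. Is that near the reactant side or the product side in terms of the bonds? Here judged by how far the bond changes have come, the transition state is early.

How high is that top? The optimised structures yield a barrier in electronic energy above the complex of the two partners at B3LYP-D3(BJ)/def2-SVP in the gas phase that comes to 13.2 kcal/mol. A second level, applied to the same geometries, returns a barrier in electronic energy above the complex of the two partners at ωB97M-V/def2-TZVP//B3LYP-D3(BJ)/def2-SVP in the gas phase that comes to 14.5 kcal/mol.

Is there a resting place anywhere between the partners and the ring? According to the computed path, the path runs in one stage.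

At which marks do the two new bonds reach the midpoint of their change? For the carbon-carbon bond, C8-C7 is half changed at 59% of the stretch of the path in which the bonds change. For the nitrogen-carbon bond, N6-C3 is half changed at 53% of that stretch.

What is left is the far side of the top, where the same two distances and their bond orders are again the things to watch. There, 73% into the stretch of the path in which the bonds change, the electronic energy at B3LYP-D3(BJ)/def2-SVP in the gas phase stands at 3.6 kcal/mol above the complex of the two partners; C8-C7 is 2.09 Å long (bond order 0.64), N6-C3 is 1.74 Å long (0.78).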